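Start with the groups that sit on the reacting atoms, and you read them off the reaction as drawn: `COC(=O)[C:8](/[CH:2]=[N:4]/COC(C)=O)=[N+:6]=[N-:7]>>COC(=O)[c:8]1[cH:2][n:4](COC(C)=O)[n:7][n:6]1`. As drawn, from left to right, this step is a ring closure of an alpha-diazoimine to a 1,2,3-triazole. What do you see on the left? The reactant is one open-chain molecule. C8 is the diazo carbon, and it carries a methyl ester. N6 is the inner diazo nitrogen with a formal positive charge, and N7 is the terminal one with a formal negative charge. C2 bears one hydrogen and stands on C8, and it is joined by a double bond to the imine nitrogen N4. N4 carries an acetoxymethyl group, a methylene whose oxygen is bound to an acetyl group. And on the right? The product is again one molecule, with a five-membered ring of two carbons and three nitrogens, and its atoms are neutral as drawn. Which bond is new? N4-N7 forms, joining the terminal diazo nitrogen to the imine nitrogen, and this closes the ring. Which bond is gone? None: the drawing shows nothing breaking. What happens to the bonds beside the new one? N4-C2 drops to a single bond. C2-C8, a single bond in the reactant, rises to a double bond, and C8-N6 drops to a single bond. Throughout this class one molecule becomes another; the level is B3LYP-D3(BJ)/def2-SVP in the gas phase, for geometries and harmonic frequencies too; the two reaction energies told here are taken between the reactant and the product, each at its lowest located minimum, as the product side's energy less the reactant side's; free energies are for ideal gases at 298.15 K, each species at 1 atm. A correction of +3.6 kcal/mol leads from this step's reaction energy of -15.5 kcal/mol in electronic energy to -11.9 kcal/mol in free energy. Zero-point energy and thermal enthalpy give +1.2 kcal/mol of the correction, the entropy term +2.4 kcal/mol. Over all 14,077 computed steps in which one molecule becomes another, whatever their class, none larger than 26 non-hydrogen atoms, the middle one of the corrections is 0.0 kcal/mol; four in five stay between -1.7 kcal/mol and +2.8 kcal/mol; where no class is known, nothing is added to the electronic reaction energy; keep a margin of 2.8 kcal/mol. In this class by itself 92 steps are counted: a median correction of +3.1 kcal/mol, with four in five from +2.3 kcal/mol to +3.7 kcal/mol; the step told here stands inside that range. The class's rule gives a further step's reaction energy in free energy as its electronic reaction energy plus 3.1 kcal/mol, give or take 0.8 kcal/mol, as far as that range reaches from the median; a margin here is on the correction alone, not on the reaction energy's own accuracy. On this step the coarser rule adds nothing: -15.5 kcal/mol against -11.9 kcal/mol computed, 3.6 kcal/mol apart, outside the coarser rule's margin of 2.8 kcal/mol. With the class's median instead, -15.5 kcal/mol plus 3.1 kcal/mol makes -12.4 kcal/mol, 0.5 kcal/mol away from the computed -11.9 kcal/mol, inside the class's margin of 0.8 kcal/mol; of the two the class's rule lands nearer.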